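Two bonds have to be dealt with in `C[Se@@:5](=[O:8])[CH2:4]/[CH:6]=[CH:3]/c1ccccc1>>C[Se:5][O:8][C@@H:3](c1ccccc1)[CH:6]=[CH2:4]`: C3-O8 is made and C4-Se5 is broken. As drawn, from left to right, this step is a [2,3]-sigmatropic rearrangement of an allylic sulfoxide or selenoxide (the Mislow-Evans type).

The reactant is an allylic selenoxide. Se5 carries a methyl group, the oxygen O8 through a double bond, and the methylene carbon C4, and it is drawn as a stereocentre. C4 is joined to C6, and C6 is joined to C3 by a double bond drawn trans. C3 bears one hydrogen and a phenyl ring, C6 bears one hydrogen, and C4 bears two hydrogens. O8 is terminal: its one neighbour is Se5. C3, the carbon that is to receive it, stands at the other end of the three-carbon chain from C4. The methyl group on Se5 and the phenyl ring on C3 stay on their atoms throughout.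

Five atoms take part in the change: O8, Se5, C4, C6 and C3. At the saddle point these reacting atoms form a ring of five atoms. As C3-O8 forms and C4-Se5 breaks, the other three bonds of that ring change their order. Se5-O8 drops to a single bond, C3-C6 drops to a single bond, and C6-C4 rises to a double bond.

New in the product are the carbon-oxygen bond and a double bond that ends in a methylene group. C3 now bears oxygen, phenyl, hydrogen and C6, and it is drawn as a stereocentre. Selenium now has two neighbours, the methyl group and O8.

Both barriers are electronic energies in the gas phase, counted from the reactant at its lowest located minimum, on geometries from B3LYP-D3(BJ)/def2-SVP. -0.4 kcal/mol: by so much this step's barrier moves from M06-2X/def2-TZVP, 16.7 kcal/mol, to ωB97M-V/def2-TZVP, 16.3 kcal/mol. Over 63 steps of the class, computed alike, that change has a median of +0.4 kcal/mol; its middle eight tenths run from -0.3 kcal/mol to +1.0 kcal/mol: this step lies under the lower end of that span. The class's median move, +0.4 kcal/mol, is small: what counts on a next step of this class computed alike is the allowance: the barrier at M06-2X/def2-TZVP with the median added came within 0.7 kcal/mol of the barrier at ωB97M-V/def2-TZVP in eight of ten or more of these steps. For this step the sum is 17.1 kcal/mol and the barrier at ωB97M-V/def2-TZVP 16.3 kcal/mol: 0.8 kcal/mol apart, outside the allowance; with nothing added the two barriers lie 0.4 kcal/mol apart; this step is one of the 63 steps counted.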